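`C=[C:9]([OH:4])/[C:3](N)=[C:2](/C)O`

C2-O4 forms and C9-O4 breaks in `C=[C:9]([OH:4])/[C:3](N)=[C:2](/C)O>>C=[C:9]=[C:3](N)[C:2](C)(O)[OH:4]`. What changes in this step is this: a carbon-oxygen bond forms, a carbon-oxygen bond breaks, a carbon-carbon single bond becomes a double bond and a carbon-carbon double bond becomes a single bond; the class of this step holds steps that start from one molecule, taken from two public data sets and computed anew, that share one pattern of such changes with it. The class takes in which changing bonds share an atom and leaves out all else in a structure; in size the members go up to 10 non-hydrogen atoms.

The reactant is an open-chain diene: one double bond joins the methylene end to C9, the other joins C3 to C2, and the single bond C3-C9 links them. C9 carries the hydroxyl oxygen O4. C3 carries an amino group. C2 carries a methyl group and a second hydroxyl group. Both hydroxyl groups of the reactant stand on carbons of the diene, and so does the amino group. O4 changes carbon: it leaves C9 and ends up on C2, with C3 between those two atoms. In the same step C3-C2 drops to a single bond and C3-C9 rises to a double bond. At the saddle point the reacting atoms C2, C3, C9 and O4 form a ring of four atoms. The product is an allene, with the methylene end, C9 and C3 in a row joined by double bonds, and C2 is now a saturated carbon bearing two hydroxyl groups.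

Gas phase, electronic energies, barriers from the minimum at the reactant end of the path; the geometries come from B3LYP-D3(BJ)/def2-SVP. 75.6 kcal/mol at B3LYP-D3(BJ)/def2-SVP, 71.5 kcal/mol at ωB97M-V/def2-TZVP: this step's barrier moves by -4.1 kcal/mol between the two. Among the 302 steps of its class computed alike the median move is +0.7 kcal/mol; between -1.5 kcal/mol and +4.4 kcal/mol lie eight of ten: this step lies under the lower end of that span. The class moves by +0.7 kcal/mol in the median, by less than its allowance; on a single step the median may help or not; for a next step of this class computed alike, add the class's median to its barrier at B3LYP-D3(BJ)/def2-SVP and allow 3.7 kcal/mol either way for the barrier at ωB97M-V/def2-TZVP: in the class itself that held for eight of ten or more of the steps. This step's own barriers, 75.6 kcal/mol at B3LYP-D3(BJ)/def2-SVP and 71.5 kcal/mol at ωB97M-V/def2-TZVP, differ by 4.1 kcal/mol; adding the median gives 76.3 kcal/mol and leaves 4.8 kcal/mol: outside the allowance; here the barrier at B3LYP-D3(BJ)/def2-SVP taken as it is lies nearer than the sum. This step belongs to the 302 steps counted.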